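`CO[c:5]1[cH:6][cH:1]oc(=O)[cH:9]1.CO[C:2]#[C:3]C>>CO[C:5]1=[CH:6][C@@H:1]2OC(=O)[C@H:9]1[C:3](C)=[C:2]2OC`

`CO[c:5]1[cH:6][cH:1]oc(=O)[cH:9]1.C[C:3]#[C:2]C(F)(F)F>>CO[C:5]1=[CH:6][C@H:1]2OC(=O)[C@@H:9]1[C:3](C)=[C:2]2C(F)(F)F`

Taken from left to right as drawn, each of the two reactions is a Diels-Alder reaction of a 2-pyrone with an alkyne.

Both reactions start from the same pyrone, with a methoxy group on C5, and in both the alkyne carries a methyl group on C3. So the left-hand side of the methoxy member and the left-hand side of the trifluoromethyl member each hold two molecules, that pyrone and an alkyne. Each right-hand side holds one bridged molecule. Reading across the arrow, a synthetic chemist looks for the bonds that the right-hand side has and the left-hand side lacks. Two bonds form, the same two in both reactions: C9-C3 and C1-C2. C1 and C9 are now the bridgeheads, linked by three bridges of two atoms each: C5 and C6, the ring oxygen and the carbonyl carbon, and C2 and C3. No link between two atoms is lost; what goes is multiple-bond character. C9-C5 drops to a single bond, and so does C6-C1. C3-C2, a triple bond on the left, is a double bond on the right. C5-C6 rises to a double bond. The one group changed from one member to the other stands on C2: methoxy in the methoxy member, trifluoromethyl in the trifluoromethyl member. On both sides it sits directly on an atom whose bonds change. On the left, C2 is an alkyne carbon; on the right, C2 is a carbon of the double bond, bonded to the bridgehead C1.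

Either member's reaction energy is a difference between the separate, relaxed molecules of the two sides: right-hand side less left-hand side; a difference of 1.0 kcal/mol or less is too close to call; above that, the lower reaction energy is the more negative or less positive one; structures are not part of the comparison: reactants and products are those optimised at B3LYP-D3(BJ)/def2-SVP for both levels; neither the kind of energy nor the medium changes: each number is an electronic reaction energy in the gas phase.

The methoxy member has a reaction energy of -36.3 kcal/mol at M06-2X/def2-TZVP, the trifluoromethyl member one of -34.4 kcal/mol: a difference of 1.9 kcal/mol, and the methoxy member lies lower.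

The reaction energies at ωB97M-V/def2-TZVP are -42.6 kcal/mol (the methoxy member) and -39.7 kcal/mol (the trifluoromethyl member): a difference of 2.9 kcal/mol, and the methoxy member lies lower.

The difference, the trifluoromethyl member's reaction energy less the methoxy member's, is itself a reaction energy: that of a formal exchange, the trifluoromethyl member's reaction run forwards and the methoxy member's run backwards.

The methoxy member's reaction energy shifts by -6.3 kcal/mol between M06-2X/def2-TZVP and ωB97M-V/def2-TZVP; the trifluoromethyl member's shifts by -5.3 kcal/mol: the difference goes from +1.9 kcal/mol to +2.9 kcal/mol, a change of 1.0 kcal/mol.

For this class the count runs over 550 pairs, which draw on 320 reactions: one reaction energy shifts by 4.8 kcal/mol and a pair's difference by 0.5 kcal/mol (median sizes); in eight pairs out of ten the difference changes by 0.8 kcal/mol at most; a lower member can be named at M06-2X/def2-TZVP in 435 pairs: at ωB97M-V/def2-TZVP the same member is lower in 402, the other in none, and the call is too close in 33; this pair is one of the pairs counted for the class.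

If a further pair from the class is to be judged, the difference at M06-2X/def2-TZVP serves as the estimate at ωB97M-V/def2-TZVP, to within 0.8 kcal/mol eight times out of ten; of the 435 ranked pairs the ranking survives in 402; one reaction energy alone shifts by 4.8 kcal/mol in the median, at least double the 0.5 kcal/mol of a difference; the accuracy of either level is not what these counts test.

This pair: a change of 1.0 kcal/mol in the difference, outside the 0.8 kcal/mol that covers eight pairs in ten; the methoxy member stays the lower member, at M06-2X/def2-TZVP and at ωB97M-V/def2-TZVP.

How often such an estimate holds was counted on some computed cases of the class; for further cases it may hold less often.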